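What sits at the reacting atoms as drawn? In `C=[CH:1][N:4](N)OC`, N4 bears three groups: an amino group, a methoxy group and a vinyl group joined through C1. C1 itself carries one hydrogen and a double bond to the methylene end of that vinyl group. In `[O:8]=[CH2:5]`, which is formaldehyde, C5 carries two hydrogens and a double bond to O8, and O8 bears nothing else. No atom in either molecule has a formal charge.

How does the step read from left to right? The two molecules become one, drawn as `[O:8]=[CH2:5].C=[CH:1][N:4](N)OC>>C=[CH:1][O:8][CH2:5][N:4](N)OC`. Steps of two public data sets, computed anew, with the same pattern of forming, breaking and order-changing bonds between the same elements make up its class.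

Which bonds does the step change? Two bonds form: C5-N4 forms between the formaldehyde carbon and the nitrogen, and C1-O8 forms between the formaldehyde oxygen and the vinyl carbon. One bond breaks: N4-C1 breaks, and this parts the vinyl group from the nitrogen. C5-O8 drops to a single bond. The double bond of the vinyl group is drawn on both sides of the reaction, and the amino and methoxy groups stay on N4. No hydrogen changes its atom.

How do the reacting atoms stand at the saddle point? There C1, N4, C5 and O8 form a ring of four atoms.

What is new in the product? In `C=[CH:1][O:8][CH2:5][N:4](N)OC` the vinyl group stands on O8, which now bears C1 and C5 through single bonds. C5 bears its two hydrogens, O8 and N4, and N4 bears the amino group, the methoxy group and C5.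

The geometries come from B3LYP-D3(BJ)/def2-SVP; the barriers, electronic energies in the gas phase, count from the separated molecules. 53.8 kcal/mol at B3LYP/def2-SVP, 48.6 kcal/mol at B3LYP-D3(BJ)/def2-SVP: this step's barrier moves by -5.2 kcal/mol between the two. Among the 121 steps of its class computed alike the median move is -5.4 kcal/mol; between -7.3 kcal/mol and -4.1 kcal/mol lie eight of ten: this step lies inside that span. In eight of ten or more of these steps the class's median, added to the barrier at B3LYP/def2-SVP, gave the barrier at B3LYP-D3(BJ)/def2-SVP to within 1.9 kcal/mol: on a next step of the class computed alike allow for that much. This step's own sum, 48.4 kcal/mol, misses its barrier at B3LYP-D3(BJ)/def2-SVP by 0.2 kcal/mol: within the allowance; taken as it is, the barrier at B3LYP/def2-SVP misses that at B3LYP-D3(BJ)/def2-SVP by 5.2 kcal/mol; this step is one of the 121 steps counted.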